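Question: what does the step `C[N-:3][N+:5]#[C:9]c1ccccc1F.C[N:6]=[CH2:4]>>C[N:3]1[N:5]=[C:9](c2ccccc2F)[N:6](C)[CH2:4]1` do to its bonds, what is its transition state like, and how high is its barrier?

The ring in which the bonds change holds five atoms: N3, N5, C9, N6 and C4. As drawn, from left to right, this step is a 1,3-dipolar cycloaddition of a nitrile imine to an imine. Partner A is `C[N-:3][N+:5]#[C:9]c1ccccc1F`, which bears N3, N5 and C9, and partner B is `[CH2:4]=[N:6]C`, which bears C4 and N6. In partner A, N3 bears a methyl group and a formal negative charge, N5 bears a formal positive charge, and C9 bears an ortho-fluorophenyl group. In partner B, N6 bears a methyl group and C4 is a methylene end. Two bonds form, C9-N6 and N3-C4. C9-N5, drawn triple, ends up double, N6-C4, drawn double, ends up single, and N3-N5 is drawn single on both sides. How long are the two new bonds at the saddle point, how far has each come, and where on the path does that point lie?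

The optimised saddle point has a single imaginary frequency of 275i cm-1, with 2.14 Å for C9-N6 and 2.48 Å for N3-C4 at the transition state. The product has C9-N6 measuring 1.41 Å at the product end of the path and N3-C4 measuring 1.46 Å. Bond orders are Wiberg bond orders in the IAO basis and charges are IAO charges, at B3LYP-D3(BJ)/def2-SVP. The new bonds show a C9-N6 bond order of 0.26 at the transition state and an N3-C4 bond order of 0.18. Among the bonds already in place, the calculation has a C9-N5 bond order of 2.02, an N6-C4 bond order of 1.76 and an N3-N5 bond order of 1.43. In terms of progress, C9-N6 stands at 24% of its change in bond order, and N3-C4 stands at 17% of its change in bond order. The two forming bonds have made 21% of their change in bond order on average, and the transition state is early. The path has a single stage. As for the sequence, along the path N3-C4 lags behind C9-N6.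

Which pair of frontier orbitals has the narrower gap? The gap from the HOMO of partner B to the LUMO of partner A at B3LYP-D3(BJ)/def2-SVP, 5.5 eV, is larger than the gap from the HOMO of partner A to the LUMO of partner B at B3LYP-D3(BJ)/def2-SVP, 5.1 eV.

Now the energies: energies are given in electronic energy at ωB97M-V/def2-TZVP//B3LYP-D3(BJ)/def2-SVP in the gas phase and a barrier is counted from the complex of the two partners, unless something else is named. What does it cost to bend each partner into its shape at the saddle point? The electronic distortion energy of partner A at B3LYP-D3(BJ)/def2-SVP in the gas phase, 10.5 kcal/mol, is larger than that of partner B, 1.8 kcal/mol. Set against that cost stands an electronic interaction energy of -14.7 kcal/mol between the two distorted partners at the transition state at B3LYP-D3(BJ)/def2-SVP in the gas phase.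

How high is the step, then? The calculation arrives at a barrier of 8.3 kcal/mol above the complex of the two partners, in electronic energy at ωB97M-V/def2-TZVP//B3LYP-D3(BJ)/def2-SVP in the gas phase. And where does the step end? The path closes with a -60.4 kcal/mol reaction energy between the minima at the two ends of the path, in electronic energy at ωB97M-V/def2-TZVP//B3LYP-D3(BJ)/def2-SVP in the gas phase.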